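`COc1ccccc1[C:6]1=[C:2](C(F)(F)F)[CH2:8][S:1](=O)(=O)[CH2:5]1`

A trifluoromethyl group sits on C2 and an ortho-methoxyphenyl group on C6, the two carbons of the ring double bond, in the step drawn as `COc1ccccc1[C:6]1=[C:2](C(F)(F)F)[CH2:8][S:1](=O)(=O)[CH2:5]1>>COc1ccccc1[C:6]([C:2](C(F)(F)F)=[CH2:8])=[CH2:5].O=[S:1]=O`. As drawn, from left to right, this step is a cheletropic loss of sulfur dioxide from a 3-sulfolene to a diene.

The reactant is a five-membered ring of one sulfur and four carbons. Its sulfur, S1, carries two oxygens, each drawn with a double bond, and is bonded to two ring carbons, C8 and C5. Each of these two carbons is a methylene with two hydrogens on it. C8 is bonded to C2, and C5 is bonded to C6. Neither C2 nor C6 bears a hydrogen. The methoxy group stands on the aryl ring, on the position next to the carbon attached to C6.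

Two molecules stand on the product side. One is the open-chain diene, a row of four carbons in the order C8, C2, C6, C5, with methylene ends at C8 and C5 and the two substituted carbons in the middle. The other is sulfur dioxide, made of S1 and two oxygens, with no carbon on the sulfur.

C8-S1 breaks and C5-S1 breaks, and the ring is gone. No pair of atoms that stands apart on the left is bonded on the right. C8-C2 rises to a double bond, C6-C5 rises to a double bond, and C2-C6 drops to a single bond.

The comparison is of electronic energies in the gas phase; both levels are run on one set of geometries, from B3LYP-D3(BJ)/def2-SVP; a reaction energy is the difference between the separate, relaxed molecules of the two sides. At B3LYP/def2-SVP this step's reaction energy is 3.2 kcal/mol; at B3LYP-D3(BJ)/def2-SVP it is 9.8 kcal/mol; that is a shift of +6.6 kcal/mol. Within the class, over 493 counted steps, the same change of level shifts the reaction energy by +7.6 kcal/mol in the median, by +6.3 kcal/mol to +10.1 kcal/mol in eight of ten; this step, one of those counted, lies inside that span. For a further step in this class, add 7.6 kcal/mol to the value at B3LYP/def2-SVP, and the result estimates that step's reaction energy at B3LYP-D3(BJ)/def2-SVP, give or take 2.5 kcal/mol, that span's farthest reach from its median; what the margin covers is the shift's spread among the counted steps, not the error of either level. Worked on this step, 3.2 kcal/mol plus 7.6 kcal/mol makes 10.8 kcal/mol; at B3LYP-D3(BJ)/def2-SVP the calculation gives 9.8 kcal/mol; the difference, 1.0 kcal/mol, is inside the margin. With the geometries unchanged, a better level, ωB97M-V/def2-TZVP, gives this step a reaction energy of +18.0 kcal/mol.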